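Look at the ring of the 3-pyridyl member, `c1cncc(-[c:5]2[n:2][n:4][cH:11][n:10][n:9]2)c1`: four nitrogen atoms and two carbon atoms, and those two carbons, C5 and C11, are the reacting atoms. C11 carries a hydrogen and has N4 and N10 as its neighbours. C5 has N2 and N9 as its neighbours, and it carries the group that varies from member to member. Now take the whole reaction as drawn: `c1cncc(-[c:5]2[n:2][n:4][cH:11][n:10][n:9]2)c1.[CH:6]#[CH:7]>>c1cncc([C@@:5]23[N:2]=[N:4][C@@H:11]([N:10]=[N:9]2)[CH:7]=[CH:6]3)c1`. What happens? Acetylene, with its carbons C6 and C7, adds across the ring, and two bonds form, C5-C6 and C11-C7. In the product as drawn, C5 and C11 are joined by three bridges: C6 and C7, N2 and N4, N9 and N10. N2-N4 rises to a double bond, and so does N9-N10, while C5-N2 drops to a single bond and C6-C7 drops from a triple to a double bond.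

What changes across the six members? Only the group on C5. In the 3-pyridyl member a carbon of a second ring is bonded to C5. In the ethyl and (trimethylsilyl)methyl members it is a methylene carbon, and in the second of these a silicon atom is bonded to that methylene. In the phenoxy and methoxy members an oxygen is bonded to C5, as in `CO[c:5]1[n:2][n:4][cH:11][n:10][n:9]1`, and that oxygen bears a phenyl ring or a methyl group. In the bromo member, `Br[c:5]1[n:2][n:4][cH:11][n:10][n:9]1`, the bromine sits directly on C5. You therefore have three kinds of atom on C5: carbon, oxygen and bromine.

What would you guess from these drawings alone? The forecaster reasoned that the barrier would depend on how low the empty orbital of the ring lies. It reasoned that a group pulling density out of the ring would make the reaction easier, and that a group pushing density in would make it harder. Bromo should pull strongly and donate only weakly through its lone pairs, and it should give the lowest barrier. The 3-pyridyl group should lower the empty orbital by conjugation, and it should come just above bromo because twisting would lose part of that conjugation. Ethyl should be a mild donor and should come next. The forecaster judged that the (trimethylsilyl)methyl group would donate better than ethyl because its carbon-silicon bond would feed the ring more strongly than a carbon-hydrogen bond. Phenoxy and methoxy should give the highest barriers because the oxygen lone pair would donate straight into the ring. The forecaster reasoned that phenyl would share that lone pair in phenoxy, and that methoxy would be the hardest case.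

Now to the calculation, and to one number for each member: the charge on C5. By bond order is meant the Wiberg bond order in the IAO basis, by charge the IAO charge, at B3LYP-D3(BJ)/def2-SVP. Going through the members, you find 0.22 e on C5 at the reactant end of the path for the 3-pyridyl member and 0.40 e on C5 at the reactant end of the path for the phenoxy member. Then come 0.24 e on C5 at the reactant end of the path for the (trimethylsilyl)methyl member and 0.24 e on C5 at the reactant end of the path for the ethyl member. The remaining two are 0.40 e on C5 at the reactant end of the path for the methoxy member and 0.14 e on C5 at the reactant end of the path for the bromo member.

Next, the energies. Unless something else is named, an energy here is an electronic energy at ωB97M-V/def2-TZVP on geometries from B3LYP-D3(BJ)/def2-SVP in the gas phase and a barrier is counted from the complex of the two partners. Across the series the barrier in electronic energy above the complex of the two partners at ωB97M-V/def2-TZVP//B3LYP-D3(BJ)/def2-SVP in the gas phase goes up as the charge on C5 at the reactant end of the path goes up. Put a ruler through those six points and a line through the 6 members gives the barrier in electronic energy above the complex of the two partners at ωB97M-V/def2-TZVP//B3LYP-D3(BJ)/def2-SVP in the gas phase a slope of 11.5 kcal/mol per e against the charge on C5 at the reactant end of the path, with r squared 0.90 and a scatter of 0.4 kcal/mol. How does such a line do on a member left out of the fit? A line against the charge on C5 at the reactant end of the path that was fitted without the bromo member puts the barrier in electronic energy above the complex of the two partners at ωB97M-V/def2-TZVP//B3LYP-D3(BJ)/def2-SVP in the gas phase of that member at 20.0 kcal/mol, which came out 1.0 kcal/mol too low.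

Where do the six barriers stand?

The blind forecast that the barriers would rise in the order the bromo member, the 3-pyridyl member, the ethyl member, the (trimethylsilyl)methyl member, the phenoxy member and the methoxy member holds as far as the calculation tells them apart: in rising order of the barrier in electronic energy above the complex of the two partners at ωB97M-V/def2-TZVP//B3LYP-D3(BJ)/def2-SVP in the gas phase: the ethyl member, 20.9 kcal/mol, and the bromo member, 21.1 kcal/mol, and the 3-pyridyl member, 21.2 kcal/mol, and the (trimethylsilyl)methyl member, 21.7 kcal/mol, about the same; the phenoxy member, 23.6 kcal/mol, and the methoxy member, 23.7 kcal/mol, about the same.

What do the two new bonds look like at the saddle point? The transition state is early in all six members. Compare two members, the 3-pyridyl member and the ethyl member. C11-C7 at the transition state of the 3-pyridyl member, 2.09 Å, is shorter than C5-C6, 2.23 Å, while C5-C6 at the transition state of the ethyl member, 2.19 Å, and C11-C7, 2.16 Å, are about the same. C11-C7 and C5-C6 are about equally far along at the transition state of the ethyl member.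

Now the reaction energies, for all six members. In rising order of the reaction energy in electronic energy between the minima at the two ends of the path at ωB97M-V/def2-TZVP//B3LYP-D3(BJ)/def2-SVP in the gas phase: the bromo member, -37.6 kcal/mol, and the ethyl member, -37.1 kcal/mol, about the same; the (trimethylsilyl)methyl member, -34.8 kcal/mol, and the 3-pyridyl member, -34.6 kcal/mol, about the same; the phenoxy member, -33.3 kcal/mol; the methoxy member, -29.6 kcal/mol. Does the reaction energy go along with the barrier here?

Among the six members, in every pair that differs in both, the lower barrier in electronic energy above the complex of the two partners at ωB97M-V/def2-TZVP//B3LYP-D3(BJ)/def2-SVP in the gas phase goes with the lower reaction energy between the minima at the two ends of the path.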